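The 2-fluorophenyl member: `COC(=O)[C:8]1=[C:4](c2ccccc2F)[N:9](C)[C:7](=[O:1])[C:10]1=[O:2]>>COC(=O)[C:8](/[C:4](c1ccccc1F)=[N:9]/C)=[C:10]=[O:2].[C-:7]#[O+:1]`

The 3-cyanophenyl member: `COC(=O)[C:8]1=[C:4](c2cccc(C#N)c2)[N:9](C)[C:7](=[O:1])[C:10]1=[O:2]>>COC(=O)[C:8](/[C:4](c1cccc(C#N)c1)=[N:9]/C)=[C:10]=[O:2].[C-:7]#[O+:1]`

The two reactions drawn here belong to one class: read from left to right, each is a loss of carbon monoxide from a pyrrole-2,3-dione to an imidoylketene.

Everything around the reacting atoms stays the same in the 2-fluorophenyl member and the 3-cyanophenyl member. Each starting material is a five-membered ring of C4, C8, C10, C7 and N9. N9 carries a methyl group, C7 carries O1 as an amide carbonyl, C10 carries O2 as a ketone, and C8 carries a methyl ester group. C8 and C4 are joined by the ring's double bond. Two bonds break, N9-C7 and C7-C10, and no new bond between atoms forms. C7 comes away with O1 as carbon monoxide, and the ring opens to a chain. In the remaining fragment, C8-C4 drops to a single bond, N9-C4 rises to a double bond, and C10-C8 rises to a double bond; in the carbon monoxide, C7-O1 rises to a triple bond. N9 is now an imine nitrogen with its methyl group in place, and C8, C10 and O2 make up the ketene, with the ester group on C8. The one group that is changed is the aryl ring on C4. C4 keeps its three neighbours, and it stands next to N9, which loses a bond. In the 2-fluorophenyl member the fluorine stands on the aryl carbon next to the one joined to C4. In the 3-cyanophenyl member the cyano group stands one carbon further round the aryl ring. Each reaction gives its imidoylketene and one molecule of carbon monoxide.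

The geometries come from the gas phase for both media; which barrier is the lower is said only for gaps over 1.0 kcal/mol; the two barriers have the same kind of zero: the reactant at its lowest located minimum; the kind of energy and the level stay the same throughout: electronic energy, at B3LYP-D3(BJ)/def2-SVP.

The barriers in the gas phase are 45.4 kcal/mol for the 2-fluorophenyl member and 44.9 kcal/mol for the 3-cyanophenyl member: the two lie 0.5 kcal/mol apart, too close to call.

In a conductor-like polarizable continuum model of acetonitrile one finds a barrier of 51.5 kcal/mol for the 2-fluorophenyl member and of 50.3 kcal/mol for the 3-cyanophenyl member; the gap is 1.2 kcal/mol, and the lower barrier is the 3-cyanophenyl member's.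

Between the gas phase and the conductor-like model of acetonitrile the two barriers move by +6.1 kcal/mol (the 2-fluorophenyl member) and +5.4 kcal/mol (the 3-cyanophenyl member); the gap between the two, counted as the 3-cyanophenyl member's barrier less the 2-fluorophenyl member's, changes from -0.5 kcal/mol to -1.2 kcal/mol, by 0.7 kcal/mol.

Over 202 counted pairs, made of 139 reactions of this class, a barrier's move has a median size of 5.0 kcal/mol, a gap's move one of 0.7 kcal/mol, and eight of ten gaps move by no more than 1.6 kcal/mol; of the 139 pairs whose gap is called in the gas phase, the order in the conductor-like model of acetonitrile is the same in 125, the reverse in none and too close to call in 14; the count takes in this pair too.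

Turning to a further pair of the class, what the gap is in the gas phase serves as the estimate in the conductor-like model of acetonitrile, and eight of ten stay within 1.6 kcal/mol of that; a barrier by itself moves by 5.0 kcal/mol in the median, at least twice as far as a gap (0.7 kcal/mol); what is counted is what the change of medium does to a pair's gap, not the error of the continuum model.

For this pair the gap's move is 0.7 kcal/mol: within the 1.6 kcal/mol that covers eight cases of ten; and an order that cannot be called in the gas phase is called in the conductor-like model of acetonitrile: the lower barrier is the 3-cyanophenyl member's.

How often such an estimate holds was counted on some computed cases of the class; for further cases it may hold less often.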